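The step as drawn is `c12c(c(ncn1)N)ncn2[C@H]1C=CC[C@H]([CH2:1]1)CO.O=C1[N:6](C(c2ccccc12)=O)[O:7]>>OC[C@@H]1CC=C[C@@H]([CH:1]1)n1cnc2c1ncnc2N.c12c(cccc1)C(=O)[N:6](C2=O)[OH:7]`. On the left stand the substrate and the phthalimide oxyl. The substrate is a six-membered ring with one double bond, and it carries a purine through a ring nitrogen and also a hydroxymethyl group. C1 is the ring methylene between the carbon bearing the purine nitrogen and the carbon bearing the hydroxymethyl group. In the phthalimide oxyl, O7 is bonded to the imide nitrogen N6. Reading across, C1-H1 breaks and H1-O7 forms. In the products the former H1 is bonded to O7 and C1 is left as a carbon radical.

The drawing shows a hydrogen atom transfer to the phthalimide N-oxyl radical.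

The forecaster was given the structures, the changing bonds, the method and what was asked, and no number. The forecaster reasoned that C1 was a plain secondary carbon and not allylic. It expected no delocalisation of the new radical into the alkene. It reasoned that the oxyl radical was electrophilic and would favour electron-rich hydrogens, and that the nearby purine nitrogen would slightly disfavour the transition state. The forecaster judged the carbon-hydrogen bond being broken to be considerably stronger than the oxygen-hydrogen bond being formed. It therefore expected a late, product-like transition state. The transferring hydrogen should have moved past the midpoint, with C1-H1 well stretched and H1-O7 fairly short. The forecaster reasoned that in the gas phase the two partners would bind through the amino or hydroxyl group and the imide carbonyls. It expected part of that binding to be lost at the transition state, and that loss should add to the barrier.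

Now the calculation. Values are gas-phase electronic energy, measured from the complex of both partners. Geometries and energies were produced by OrbMol v2 (a neural network potential). The potential was fitted to ωB97M-V/def2-TZVPD. A small network trained on related steps at the potential's target DFT level corrected the electronic energies.

For taking H1 off C1, the calculation returns an activation barrier of 26.7 kcal/mol. The blind forecast of 21.0 kcal/mol for the barrier lies 5.7 kcal/mol under the calculated value. The step as drawn carries a reaction energy of 17.0 kcal/mol, between the minima at either end, with the products still together as one complex. The barrier is counted from one arrangement and conformer of the partners, and a lower one may exist.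

On the oxyl side, the computed structures have an N6-O7 length of 1.25 Å in the path's first minimum, N6-O7 measuring 1.33 Å in the transition structure and N6-O7 measuring 1.37 Å at the path's product end. For the bond being made to oxygen, the numbers come to H1-O7 measuring 0.97 Å in the path's last minimum and H1-O7 measuring 1.20 Å in the transition structure. The forecast of 1.19 Å for H1-O7 is 0.01 Å shorter than the calculated value. Turning to the bond being broken, the optimised structures have C1-H1 at 1.09 Å in the path's first minimum and C1-H1 measuring 1.32 Å at the saddle. The guess of 1.34 Å for C1-H1 is 0.02 Å longer than the calculated value. The electronic energies hold no zero-point energy, and a hydrogen moves in this step.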